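`FC(F)(F)c1ccc([S@@:6]([CH2:7][CH3:5])=[O:3])cc1`

H5-O3 forms, H5-C5 breaks and C7-S6 breaks in the reaction as drawn: `FC(F)(F)c1ccc([S@@:6]([CH2:7][CH3:5])=[O:3])cc1>>[CH2:5]=[CH2:7].FC(F)(F)c1ccc([S:6][OH:3])cc1`. The step drawn here, read from left to right, is a sulfoxide syn elimination.

On the left stands a single molecule, `[CH3:5][CH2:7][S@@:6](=[O:3])c1ccc(C(F)(F)F)cc1`. Its sulfur, S6, carries three groups as drawn: the oxygen O3, joined by a double bond; an ethyl group, attached through C7; and an aryl ring. That ring is a benzene ring of six carbons, with the sulfur on one carbon and a trifluoromethyl group on the carbon straight across from it, the para position. The drawing also gives S6 a defined configuration, and the sulfur on the right carries no such mark.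

The ethyl group is the part that comes apart. C7 is its methylene carbon, joined to S6 and C5, with two hydrogens of its own. C5 is the methyl end and carries three hydrogens, of which H5 is the one that moves. Apart from the sulfur on C7, these two carbons bear nothing but hydrogen. All five reacting atoms, H5, O3, S6, C7 and C5, lie in the one molecule on the left, so the step needs no partner.

Now the changes, one at a time. H5 starts on C5 and ends on O3: H5-C5 breaks and H5-O3 forms. C7 starts on S6 and ends free of it: C7-S6 breaks. C5 and C7 are then joined to each other and to hydrogens alone, and C5-C7 rises to a double bond.

The right side has two molecules, `[CH2:5]=[CH2:7]` and `[OH:3][S:6]c1ccc(C(F)(F)F)cc1`. The two-carbon product is ethene, with C5 and C7 carrying two hydrogens each. The other product is a sulfenic acid, in which O3 bears the former H5. The link between S6 and O3 remains in place, drawn double on the left and single on the right. S6 keeps its aryl ring, and the trifluoromethyl group stands on that ring on both sides of the reaction.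

How far a bond has come means the share that it has made of its change in Wiberg bond order between the path's two ends; energies are electronic, at B3LYP-D3(BJ)/def2-SVP, in the gas phase, counted from the minimum at the reactant end of the path. 23.3 kcal/mol is the barrier, +5.6 kcal/mol the reaction energy. The saddle point in numbers: H5-O3 1.30 Å (bond order 0.40), H5-C5 1.33 Å (bond order 0.48) and C7-S6 2.45 Å (bond order 0.38). There the three forming and breaking bonds have come 52% of their way on the mean; in its class, 65 steps computed alike, the median is 50% and eight of ten lie between 49% and 52%: this step lies at the upper edge of that span, within a point of its end. Of these steps the half with a reaction energy of +1.2 kcal/mol or under has its saddle points at a median of 50%, the other half at 51%: within a point of each other: in this class the two halves do not part; this step is of the half with the higher reaction energies. From class to class: of the 154 classes computed alike, the third whose median reaction energies are the most downhill (-108.0 kcal/mol to -35.0 kcal/mol) has its classes' saddle points at a median of 26%, the middle third 39%, the third at the uphill end (-10.0 kcal/mol to +38.3 kcal/mol) 51%; this step's class, at +1.2 kcal/mol, is of the last third; for related steps textbooks know this direction, the more downhill the earlier the saddle point, as the Hammond postulate. A next step of this step's class has 2 points to allow for around the class's median: eight of ten or more of its steps keep within that. The def2-SVP basis is too small for the bonds of oxidised sulfur. On the same geometries the more reliable ωB97M-V/def2-TZVP gives this step a barrier of 35.4 kcal/mol and a reaction energy of +14.1 kcal/mol. At ωB97M-V/def2-TZVP the median reaction energy for this step's class would be about +10 kcal/mol in place of +1.2 kcal/mol.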